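What does this step do to the molecule, and what barrier does it have?

In `C/[CH:2]=[N:5]\[C:1](C)=[C:7](/C)O>>C[CH:2]1[N:5]=[C:1](C)[C:7]1(C)O`, a hydrogen and a methyl group sit on C2, nothing beyond its two chain neighbours sits on N5, a methyl group sits on C1, and a methyl group and a hydroxyl group sit on C7. A carbon-carbon bond forms, a carbon-nitrogen single bond becomes a double bond, a carbon-carbon double bond becomes a single bond and a carbon-nitrogen double bond becomes a single bond: this pattern the step shares with the other members of its class, steps that start from one molecule, all from a public data set, all recomputed alike. In the steps of one class the same bonds change and the same ones share an atom; the members have at most 10 non-hydrogen atoms.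

The reactant is one open chain, with C2 double-bonded to N5, N5 single-bonded to C1 and C1 double-bonded to C7. The imine carbon C2 and the enol carbon C7 stand at the two ends of that chain, and N5 and C1 lie between them. The step joins the two ends. C7-C2 forms. C1-N5 rises to a double bond, while C7-C1 drops to a single bond and C2-N5 drops to a single bond. At the saddle point the reacting atoms form a ring of four atoms.

What is new in the product is a four-membered ring of one nitrogen and three carbons. Its one double bond lies between C1 and N5, and C2 and C7, now ring neighbours, carry four single bonds each.

Both barriers are electronic energies in the gas phase, counted from the minimum at the reactant end of the path, on geometries from B3LYP-D3(BJ)/def2-SVP. -0.4 kcal/mol: by so much this step's barrier moves from B3LYP-D3(BJ)/def2-SVP, 38.8 kcal/mol, to ωB97M-V/def2-TZVP, 38.4 kcal/mol. In its class, 289 steps computed alike, the same change comes to -0.8 kcal/mol in the median and to between -3.4 kcal/mol and +0.7 kcal/mol in eight of ten: this step lies inside that span. A median move of -0.8 kcal/mol against an allowance of 2.6 kcal/mol: on a next step of this class computed alike the median settles little; the barrier at B3LYP-D3(BJ)/def2-SVP with the median added came within that allowance of the barrier at ωB97M-V/def2-TZVP in eight of ten or more of these steps. This step's own barriers, 38.8 kcal/mol at B3LYP-D3(BJ)/def2-SVP and 38.4 kcal/mol at ωB97M-V/def2-TZVP, differ by 0.4 kcal/mol; adding the median gives 38.0 kcal/mol and leaves 0.4 kcal/mol: within the allowance. This step is itself among the 289 steps counted.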